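Two bonds are at stake in `CCC/[CH:3]=[CH:9]/[CH2:4][SiH2:5]C>>CCC[C@@H:3]([CH:9]=[CH2:4])[SiH2:5]C`: Si5-C3 forms and Si5-C4 breaks, as silicon moves from one end of a three-carbon unit to the other. The reactant is an open-chain silane. Its silicon, Si5, carries one methyl group and two hydrogens, and its fourth bond goes to the methylene carbon C4. C4 is joined to C9, which is double-bonded to C3. C9 and C3 each carry one hydrogen, and C3 also bears a propyl group, drawn trans to C4 across the double bond. In the same step, C9-C3 drops to a single bond and C4-C9 rises to a double bond. The product is an isomer of the reactant with a terminal double bond: C4 is now a methylene end joined doubly to C9, and C3, now a stereocentre drawn in one configuration, bears Si5, the propyl group, one hydrogen and C9.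

51 reactions that we have computed ourselves make up a card (the numbers of one class's reactions, counted together) of this reaction's class: each is, as drawn, a 1,3-silyl shift of an allylsilane; they all start from an allylsilane with an (E) group at position 3 and one methyl group and two hydrogens on silicon. Energies are electronic energies at ωB97M-V/def2-TZVP//B3LYP-D3(BJ)/def2-SVP in the gas phase; a barrier counts from the minimum at the reactant end of the path. With 47.5 kcal/mol as their median, eight of ten of the card's barriers fall between 43.3 kcal/mol and 50.6 kcal/mol. As an estimate for a member left out, the median of the others has a mean absolute error of 2.5 kcal/mol; for 53% of the members it lies within two kcal/mol. The card's estimate for this reaction, made without it, comes to 47.4 kcal/mol. For this reaction the calculation gives a barrier of 50.3 kcal/mol. This barrier lies inside the span in which eight of ten of the card's barriers lie. By 2.9 kcal/mol the estimate is too low: a miss about as large as the card's mean error, 2.5 kcal/mol. At the saddle point, eight of ten of the card's reactions show Si5-C3 at 2.32 Å to 2.39 Å; estimate 2.36 Å, calculation 2.32 Å; eight of ten of the card's reactions show Si5-C4 at 2.34 Å to 2.46 Å; estimate 2.42 Å, calculation 2.36 Å.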